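Start with what sits on the reacting atoms as drawn. The ketene `C[CH:7]=[C:1]=O` has a methyl group and a hydrogen on C7, right next to C1, the carbon that carries the carbonyl oxygen. The aldehyde `FC[CH:6]=[O:4]` has a fluoromethyl group and a hydrogen on C6, the carbon double-bonded to O4. Put the two together as `C[CH:7]=[C:1]=O.FC[CH:6]=[O:4]>>C[C@H:7]1[C:1](=O)[O:4][C@H:6]1CF`. C7-C6 forms as a new bond and C1-O4 forms as a new bond, while C7-C1 drops to a single bond and C6-O4 drops to a single bond. The product is a lactone with a four-membered ring. The methyl group and the fluoromethyl group ride along unchanged and end up on neighbouring ring carbons, C7 and C6.

That is where the fork lies. Both routes make and change the same bonds, and they go by the name of what comes out: the cis lactone `C[C@H:7]1[C:1](=O)[O:4][C@H:6]1CF` or the trans lactone `C[C@@H:7]1[C:1](=O)[O:4][C@H:6]1CF`. As drawn, the two products differ in the arrangement at C7.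

The forecaster reasoned that the methyl group and the fluoromethyl group would still be apart at the transition state. It thought that the way the fluoromethyl group would lie against the ketene would count for more than any direct contact. The forecaster expected that the approach toward the cis lactone would keep the fluoromethyl group away from the ketene's carbonyl oxygen and near C1. It argued that the approach toward the trans lactone would give a slightly poorer electrostatic arrangement and a worse twist about the forming C7-C6 bond. The forecaster expected that the cis lactone path would have the lower barrier.

For all that comes now, the level is ωB97M-V/def2-TZVP//B3LYP-D3(BJ)/def2-SVP in the gas phase and the energies are given in electronic energy, unless something else is named; a barrier is counted from the separated molecules. The blind forecast that the cis lactone path would have the lower barrier does not hold: the barrier in electronic energy above the separated molecules at ωB97M-V/def2-TZVP//B3LYP-D3(BJ)/def2-SVP in the gas phase on the cis lactone path, 22.2 kcal/mol, and that on the trans lactone path, 22.2 kcal/mol, are about the same. Set down as a gap, the barrier in electronic energy above the separated molecules at ωB97M-V/def2-TZVP//B3LYP-D3(BJ)/def2-SVP in the gas phase of the trans lactone path and that of the cis lactone path lie 0.0 kcal/mol apart, which counts as about the same. The cis lactone path and the trans lactone path lie too close to name a winner.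

What do the two transition states look like? Two bonds are being made in each, C7-C6 and C1-O4, and a chemist wants to know how far each has come. Here bond orders are Wiberg bond orders in the IAO basis, at B3LYP-D3(BJ)/def2-SVP. Side by side, the two paths are about the same in the C7-C6 distance, the C1-O4 distance, the share of its change in bond order that C7-C6 has made and the share of its change in bond order that C1-O4 has made, all at the transition state. At the transition state of the cis lactone path, C7-C6 and C1-O4 are about equally far along. Turning to the other route, C7-C6 and C1-O4 are about equally far along at the transition state of the trans lactone path. As to where the saddle point sits between starting materials and product, the transition state is early in both paths.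

Next to the barriers above stands a second pair: the barrier in electronic energy above the separated molecules at B3LYP-D3(BJ)/def2-SVP in the gas phase on the cis lactone path, 18.7 kcal/mol, and that on the trans lactone path, 18.9 kcal/mol, are about the same. For the two lactones as products, the reaction energy in electronic energy between the separate, relaxed molecules of the two sides at ωB97M-V/def2-TZVP//B3LYP-D3(BJ)/def2-SVP in the gas phase on the trans lactone path, -36.8 kcal/mol, is lower than that on the cis lactone path, -35.4 kcal/mol.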